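Start with the drawn reaction, `[CH:9]#[N+:2][S-:4].C/[N:3]=[CH:7]/CC(F)(F)F>>C[N:3]1[CH:9]=[N:2][S:4][C@H:7]1CC(F)(F)F`, and look at what sits on the reacting atoms. Partner A is `[CH:9]#[N+:2][S-:4]`, which bears N2, S4 and C9, and partner B is `C/[N:3]=[CH:7]/CC(F)(F)F`, which bears N3 and C7. In partner A, C9 carries a hydrogen, N2 stands between C9 and S4, and S4 holds the formal negative charge. In partner B, N3 carries a methyl group, while C7 carries a hydrogen and a methylene end bearing the trifluoromethyl group.

The step drawn here, read from left to right, is a 1,3-dipolar cycloaddition of a nitrile sulfide to an imine.

What has to happen? Two bonds form, C9-N3 and S4-C7, while C9-N2 drops to a double bond and N3-C7 drops to a single bond. The product is a five-membered ring. So you have three questions to ask. Do the two new bonds arise in one stage or in two? In which sequence do they change? And where between reactants and product does the saddle point lie?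

Take the sequence and the shape of the path. Along the path the bonds change in one stage. Along the path C9-N3 changes before S4-C7.

Now go to the transition state and measure the new contacts. The optimised structure has 2.05 Å for C9-N3 and 2.98 Å for S4-C7 at the transition state. How do those distances compare with the finished ring? The product end of the path has C9-N3 measuring 1.38 Å at the product end of the path and S4-C7 measuring 1.87 Å.

Next, how far has each bond come? For this, by bond order is meant the Wiberg bond order in the IAO basis, by charge the IAO charge, at B3LYP-D3(BJ)/def2-SVP. C9-N3 has made 27% of its change in bond order at the transition state, and S4-C7 has made 16% of its change in bond order. In the two old multiple bonds you find C9-N2 with a bond order of 2.25 and N3-C7 with a bond order of 1.75. And the position of the saddle point? On average the two forming bonds stand at 22% of their change in bond order, and this is an early transition state.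

Now turn to energies. For all of them, barriers are counted from the separated molecules; unless something else is named they are given in free energy (low modes after Grimme, 1 M), in the gas phase, at PBE0-D3(BJ)/def2-TZVP//B3LYP-D3(BJ)/def2-SVP. Which pairing of frontier orbitals lies closer? The gap from the HOMO of partner B to the LUMO of partner A at B3LYP-D3(BJ)/def2-SVP, 6.6 eV, is larger than the gap from the HOMO of partner A to the LUMO of partner B at B3LYP-D3(BJ)/def2-SVP, 5.7 eV. What does it cost to bend each partner into shape? The electronic distortion energy of partner B at B3LYP-D3(BJ)/def2-SVP in the gas phase, 2.9 kcal/mol, is smaller than that of partner A, 12.6 kcal/mol. Set against that cost, the calculation has an electronic interaction energy of -15.6 kcal/mol between the two distorted partners at the transition state at B3LYP-D3(BJ)/def2-SVP in the gas phase.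

So how high is the climb? You arrive at a barrier in free energy (low modes after Grimme, 1 M) above the separated molecules at PBE0-D3(BJ)/def2-TZVP//B3LYP-D3(BJ)/def2-SVP in the gas phase that comes to 12.7 kcal/mol. And where does the step end? The ring closes with a reaction energy in free energy (low modes after Grimme, 1 M) between the separate, relaxed molecules of the two sides at PBE0-D3(BJ)/def2-TZVP//B3LYP-D3(BJ)/def2-SVP in the gas phase that comes to -35.5 kcal/mol.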